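Question: for the ring closure `OC[C:1](/[CH:3]=[CH:7]\[CH:6]=[CH2:2])=[O:4]>>OC[C:1]1=[CH:3][CH:7]=[CH:6][CH2:2][O:4]1`, follow the path from reactant to product and state where the transition state lies, how the bonds change and how high the barrier is.

Answer. Start with what the drawn structures show. The reactant `[CH2:2]=[CH:6]/[CH:7]=[CH:3]\[C:1](=[O:4])CO` is an open chain. The carbonyl carbon C1 carries the oxygen O4 by a double bond, a hydroxymethyl group, and the chain carbon C3. From C3 the chain runs through C7 and C6 to the terminal methylene carbon C2. As drawn, C7-C3 and C2-C6 are double bonds, and C6-C7 is the single bond between them. The hydroxymethyl group sits on C1, next to the reacting oxygen, and takes no part in the bond changes. C2 bears only hydrogen atoms besides its link to C6.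

The product `OC[C:1]1=[CH:3][CH:7]=[CH:6][CH2:2][O:4]1` is a six-membered ring that holds one oxygen atom, with the hydroxymethyl group still on the carbon beside that oxygen. Only one bond is new: C2-O4 forms and closes the ring. The other five changes are shifts of order around the chain. C1-O4 drops to a single bond. C3-C1 rises to a double bond. C7-C3 drops to a single bond. C6-C7 rises to a double bond. C2-C6 drops to a single bond. No bond breaks.

Three things are open. Do these six changes run in a single sweep or in separate phases? Where on the path does the saddle point stand? How high is it?

Two conventions come before any number. On energies, unless something else is named, an energy here is an electronic energy at B3LYP-D3(BJ)/def2-SVP in the gas phase, and a barrier is counted from the minimum at the reactant end of the path. On bonding, the bond orders are of Wiberg's kind, in the IAO basis.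

The first question concerns the course of the six changes, and the answer of the calculation is that along the path the bonds change in one stage.

For the second question, the bond to watch is the one that closes the ring, with its length and its bond order as the markers. In the calculation, the transition state lies at 46% of the stretch of the path in which the bonds change. By the bonding measure, judged by how far the bond changes have come, the transition state is central. A point of the path right beside the saddle point gives the distance between the methylene carbon and the carbonyl oxygen there: at 48% of the stretch of the path in which the bonds change the electronic energy at B3LYP-D3(BJ)/def2-SVP in the gas phase is 18.7 kcal/mol above the minimum at the reactant end of the path, with C2-O4 at 1.92 Å (bond order 0.43). How far along is the new bond when its change is measured against its own end values? The computed answer is that C2-O4 reaches half of its change at 53% of the stretch of the path in which the bonds change.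

The third question is the height. The path itself yields an 18.7 kcal/mol barrier in electronic energy above the minimum at the reactant end of the path at B3LYP-D3(BJ)/def2-SVP in the gas phase. A single-point energy on the same geometries yields an 18.4 kcal/mol barrier in electronic energy above the minimum at the reactant end of the path at ωB97M-V/def2-TZVP//B3LYP-D3(BJ)/def2-SVP in the gas phase.

What remains is the product end of the stretch. The thing to look at there is again the ring-closing contact, together with the energy that is left above the starting minimum: at 96% of the stretch of the path in which the bonds change the electronic energy at B3LYP-D3(BJ)/def2-SVP in the gas phase is 5.6 kcal/mol above the minimum at the reactant end of the path, with C2-O4 at 1.50 Å (bond order 0.87).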